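What sits on the atoms that react? The reactant, `O=[S:5]1(=O)[CH2:3][C:8](C(F)(F)F)=[CH:6][C@H:1]1c1ccccc1`, is a ring of five atoms: S5, C3, C8, C6 and C1, closed by the bond from C1 to S5. S5 carries two doubly bonded oxygens, and its only other neighbours are the ring carbons C1 and C3. C1 bears a phenyl group and one hydrogen, and it is the one stereocentre of the molecule. C3, on the other side of S5, is a methylene carbon with two hydrogens. C8 bears the trifluoromethyl group and is doubly bonded to C6, which carries one hydrogen.

The whole change, as drawn, is `O=[S:5]1(=O)[CH2:3][C:8](C(F)(F)F)=[CH:6][C@H:1]1c1ccccc1>>O=[S:5]=O.FC(F)(F)[C:8](=[CH2:3])/[CH:6]=[CH:1]\c1ccccc1`.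

As drawn, from left to right, this step is a cheletropic loss of sulfur dioxide from a 3-sulfolene to a diene.

Which bonds to sulfur are lost? C3-S5 breaks, and C1-S5 breaks in the same step. S5 then stands apart from the carbon skeleton with its two oxygens, as `O=S=O`. No new bond joins two atoms that were separate in the reactant.

What happens to the three bonds between the ring carbons? C3-C8 rises to a double bond. C6-C1 rises to a double bond. C8-C6 drops to a single bond.

What is new in the organic product, `[CH2:3]=[C:8](/[CH:6]=[CH:1]\c1ccccc1)C(F)(F)F`? The ring is gone, and an open chain of four carbons has two double bonds linked through C8-C6. C3 is now a terminal methylene end, C8 still bears the trifluoromethyl group, and C6 keeps its one hydrogen. C1 keeps its phenyl group and its hydrogen, and it is no longer a stereocentre. The double bond C6-C1 is drawn Z.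

B3LYP-D3(BJ)/def2-SVP for energies, geometries and harmonic frequencies alike, an ideal gas at 298.15 K and 1 atm; in this class one molecule passes through the saddle point, and barriers count from the reactant at its lowest located minimum.

From electronic to Gibbs free energy a barrier adds three changes: zero-point energy, thermal enthalpy, and entropy times minus the temperature.

In electronic energy 20.1 kcal/mol, in free energy 17.7 kcal/mol: this reaction's correction comes to -2.4 kcal/mol.

The entropy term alone comes to -0.8 kcal/mol: a single molecule keeps its translation and nearly all its rotation on the way to the saddle point.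

488 reactions counted for the class: a median correction of -2.6 kcal/mol, four in five between -3.3 kcal/mol and -1.8 kcal/mol; here it lies inside that range.

For a further reaction of the class: its electronic barrier less 2.6 kcal/mol, margin 0.8 kcal/mol: enough in at least four of five counted reactions.

20.1 kcal/mol less 2.6 kcal/mol leaves 17.5 kcal/mol; computed: 17.7 kcal/mol; the gap, 0.2 kcal/mol, lies inside the margin. B3LYP-D3(BJ)/def2-SVP puts this step's electronic barrier too low: on the same geometries ωB97M-V/def2-TZVP gives 35.4 kcal/mol.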